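`FC(F)[C:10]1=[CH:5][C:8](=[O:1])[C:6](=[O:4])[O:9]1>>FC(F)[C:10]([CH:5]=[C:8]=[O:1])=[O:9].[C-:6]#[O+:4]`

`C[Si](C)(C)O[C:10]1=[CH:5][C:8](=[O:1])[C:6](=[O:4])[O:9]1>>C[Si](C)(C)O[C:10]([CH:5]=[C:8]=[O:1])=[O:9].[C-:6]#[O+:4]`

The pair shown is made of two reactions of a single class: from left to right as drawn, a loss of carbon monoxide from a furan-2,3-dione to an alpha-oxoketene each time.

Both reactions start from one molecule built on the same five-membered ring of four carbon atoms and one oxygen atom. On the left-hand side of the difluoromethyl member and of the trimethylsiloxy member, O9 is the ring oxygen, C8 and C6 are adjacent carbonyl carbons, and a double bond joins C10 to C5. On the right-hand side of each stand two molecules: an open-chain alpha-oxoketene and carbon monoxide, the latter made of C6 and O4. Two bonds break, O9-C6 and C6-C8, and the ring is gone. O9-C10 rises to a double bond. C8-C5 rises to a double bond, which makes C8 the ketene carbon bearing O1. C5-C10 drops to a single bond. C6-O4 rises to a triple bond. The one group that is changed stands on C10: a difluoromethyl group, bonded through its carbon, in the difluoromethyl member, and a trimethylsiloxy group, bonded through its oxygen, in the trimethylsiloxy member. On both sides of each reaction it sits on C10, an atom whose bonds change. On the left-hand side O9 stands between C10 and C6.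

A difference of 1.0 kcal/mol or less is too close to call; above that, the lower reaction energy is the more negative or less positive one; right-hand side less left-hand side, taken between the separate, relaxed molecules of the two sides: that is either member's reaction energy; neither the level nor the medium changes: each number is a reaction energy at B3LYP-D3(BJ)/def2-SVP in the gas phase; the four numbers rest on the structures optimised at B3LYP-D3(BJ)/def2-SVP, on which the harmonic frequencies are computed at the same level; free energy is meant at 298.15 K, with each molecule as an ideal gas at 1 atm; two product molecules have more free motion than the one reactant had, and only the free energy counts that gain of entropy.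

The reaction energies in electronic energy are 16.5 kcal/mol (the difluoromethyl member) and 11.9 kcal/mol (the trimethylsiloxy member); the two differ by 4.6 kcal/mol, with the trimethylsiloxy member the lower.

The difluoromethyl member has a reaction energy of 0.8 kcal/mol in free energy, the trimethylsiloxy member one of -3.3 kcal/mol; the trimethylsiloxy member's reaction energy is the lower of the two, by 4.1 kcal/mol.

Run the trimethylsiloxy member's reaction forwards and the difluoromethyl member's backwards, on paper: the energy of that exchange is the trimethylsiloxy member's reaction energy less the difluoromethyl member's.

On going from electronic energy to free energy the reaction energy of the difluoromethyl member shifts by -15.7 kcal/mol, the one of the trimethylsiloxy member by -15.2 kcal/mol: the difference goes from -4.6 kcal/mol to -4.1 kcal/mol, a change of 0.5 kcal/mol.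

Within the class (341 counted pairs from 235 reactions), a pair's difference changes by a median of 0.3 kcal/mol, against 15.7 kcal/mol for a reaction energy alone, both as sizes; in eight pairs out of ten the change is 0.6 kcal/mol or less; ranking is possible in electronic energy for 196 pairs: in free energy the ranking comes out the same in 188, opposite in none, too close to call in 8; this pair was itself counted.

In the case of one more pair from this class, take the difference in free energy to be its value in electronic energy: within 0.6 kcal/mol of that value eight times out of ten; the lower member stays the lower in 188 of 196 pairs that can be ranked; single reaction energies are shifted at least twice as much, 15.7 kcal/mol against 0.3 kcal/mol in the median; what is measured is the change of the kind of energy, not the error of the harmonic treatment.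

This pair: a change of 0.5 kcal/mol in the difference, within the 0.6 kcal/mol that covers eight pairs in ten; the ranking is the same both times: the trimethylsiloxy member lies lower in electronic energy and in free energy.

How often such an estimate holds was counted on some computed cases of the class; for further cases it may hold less often.

B3LYP-D3(BJ)/def2-SVP puts the electronic reaction energies too high: on the same geometries ωB97M-V/def2-TZVP gives +9.9 kcal/mol for the difluoromethyl member and +4.3 kcal/mol for the trimethylsiloxy member. In free energy that makes -5.8 kcal/mol for the difluoromethyl member, which is downhill, not uphill.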